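Both paths start from the same two molecules, `O=[C:2]=[C:5](F)F` and `[CH:3]#[C:8]OC`. In the fluorinated molecule, C2 is the carbonyl carbon, joined by double bonds to its oxygen and to C5, and C5 carries both fluorine atoms. In its partner a triple bond joins C8, which carries the methoxy group, to C3, which carries the hydrogen. Each path joins these two molecules by two new carbon-carbon bonds, and each product as drawn holds a four-membered ring. On both paths C5-C2 drops to a single bond, and C3-C8 ends as the double bond of the ring.

The fork lies in which end of the triple bond meets which end of the other molecule's double bond. One way is drawn as `O=[C:2]=[C:5](F)F.CO[C:8]#[CH:3]>>CO[C:8]1=[CH:3][C:2](=O)[C:5]1(F)F`. Here C5-C8 forms and C2-C3 forms, the carbonyl carbon goes to the unsubstituted carbon, and the product is `COC1=CC(=O)C1(F)F`. The other way is drawn as `O=[C:2]=[C:5](F)F.CO[C:8]#[CH:3]>>CO[C:8]1=[CH:3][C:5](F)(F)[C:2]1=O`. Here C5-C3 forms and C2-C8 forms, the carbonyl carbon goes to the substituted carbon, and the product is `CO[C:8]1=[CH:3][C:5](F)(F)[C:2]1=O`. The two products hold the same atoms and differ in their order around the ring. Going round from C8, one meets C5, C2 and C3 in the one product, and C2, C5 and C3 in the other. How high is the barrier on each path, and what differs at the two transition states?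

The transition states come before the energies. How far have the new bonds come at each of them? For this count, charges are IAO charges and bond orders are Wiberg bond orders in the IAO basis, at B3LYP-D3(BJ)/def2-SVP. On average the two forming bonds stand at 14% of their change in bond order at the transition state of the unsubstituted carbon to carbonyl carbon path. On average the two forming bonds stand at 20% of their change in bond order at the transition state of the substituted carbon to carbonyl carbon path. Placed along the paths, the transition state is early in both paths.

How high are the two barriers? Now the energies: the level is ωB97M-V/def2-TZVP//B3LYP-D3(BJ)/def2-SVP in the gas phase, the energies are given in electronic energy and a barrier is counted from the separated molecules, unless something else is named. From the unsubstituted carbon to carbonyl carbon path to the substituted carbon to carbonyl carbon path the barrier in electronic energy above the separated molecules at ωB97M-V/def2-TZVP//B3LYP-D3(BJ)/def2-SVP in the gas phase goes up by 3.9 kcal/mol, from 2.9 kcal/mol to 6.8 kcal/mol. Of these two, the unsubstituted carbon to carbonyl carbon path is favoured over the substituted carbon to carbonyl carbon path, of the paths computed.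

Does the order of the two barriers carry over to the method used for the geometries? The barrier in electronic energy above the separated molecules at B3LYP-D3(BJ)/def2-SVP in the gas phase on the substituted carbon to carbonyl carbon path, 2.8 kcal/mol, is higher than that on the unsubstituted carbon to carbonyl carbon path, -2.3 kcal/mol.

The two paths end in different four-membered rings. How do their reaction energies compare? The reaction energy in electronic energy between the separate, relaxed molecules of the two sides at ωB97M-V/def2-TZVP//B3LYP-D3(BJ)/def2-SVP in the gas phase on the unsubstituted carbon to carbonyl carbon path, -86.1 kcal/mol, is lower than that on the substituted carbon to carbonyl carbon path, -84.4 kcal/mol.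

Each transition state holds two new bonds in the making. Which of them has come further? C2-C3 is further along than C5-C8 at the transition state of the unsubstituted carbon to carbonyl carbon path, and at the transition state of the substituted carbon to carbonyl carbon path, C5-C3 is less advanced than C2-C8. How evenly are the two bonds being made on each path? The synchronicity at the transition state of the unsubstituted carbon to carbonyl carbon path, 0.20, is smaller than that at the transition state of the substituted carbon to carbonyl carbon path, 0.40.

That leaves the charges on the four reacting carbons. What do the two carbons of the former triple bond carry? The calculation places -0.28 e on C3 at the transition state of the unsubstituted carbon to carbonyl carbon path and 0.24 e on C8. On the other path the same two atoms show -0.22 e on C3 at the transition state of the substituted carbon to carbonyl carbon path and 0.22 e on C8.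

Now the carbonyl carbon: the charge on C2 at the transition state of the unsubstituted carbon to carbonyl carbon path, 0.28 e, is more positive than that at the transition state of the substituted carbon to carbonyl carbon path, 0.24 e. Its neighbour carries the two fluorine atoms, and there the charge on C5 at the transition state of the substituted carbon to carbonyl carbon path, 0.39 e, is more positive than that at the transition state of the unsubstituted carbon to carbonyl carbon path, 0.34 e.

Does the barrier go along with the charge on C5?

In this pair the lower barrier in electronic energy above the separated molecules at ωB97M-V/def2-TZVP//B3LYP-D3(BJ)/def2-SVP in the gas phase goes with the less positive charge on C5 at the transition state.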